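Take the reaction as drawn: `CCC[CH2:4][CH2:9][N+:7](C)(C)[O-:3]>>CCC[CH:4]=[CH2:9].C[N:7](C)[OH:3]`. What sits at the reacting atoms? C9 is a methylene carbon bonded to N7, and N7 bears a formal positive charge, two methyl groups and O3, which bears a formal negative charge. Beside C9 stands C4, another methylene carbon, which carries H4 and a propyl group. The reactant is an amine oxide on a five-carbon chain. As drawn, from left to right, this step is a Cope elimination. Which bonds change? Two bonds break, H4-C4 and C9-N7, and H4-O3 forms. And what is new in the products? C4-C9 rises to a double bond, and you now have a five-carbon alkene with C9 as its methylene end. The second product is dimethylhydroxylamine: O3 now bears the former H4, and the formal charges on N7 and O3 are gone. Both barriers count from the reactant at its lowest located minimum, at B3LYP-D3(BJ)/def2-SVP, with geometries and harmonic frequencies of that level, as an ideal gas at 298.15 K and 1 atm; in this class one molecule passes through the saddle point. Zero-point energy, thermal enthalpy and entropy all change on the way up; the first two changes, and minus the temperature times the third, make the electronic barrier a free energy of activation. The electronic barrier of this step, 19.7 kcal/mol, becomes 14.1 kcal/mol in free energy: the correction amounts to -5.6 kcal/mol. One molecule keeps its translation and nearly all its rotation: the entropy term alone comes to -0.9 kcal/mol. -4.5 kcal/mol is the median correction over 86 of the class's steps, and -5.5 kcal/mol to -3.5 kcal/mol holds four in five of them; the step told here lies under that range. With only the electronic barrier of a further step in hand: take off 4.5 kcal/mol, keep 1.0 kcal/mol as margin; at least four of five counted steps lay inside. For this step the median correction gives 15.2 kcal/mol, the computed barrier 14.1 kcal/mol: a gap of 1.1 kcal/mol, outside the margin. This step's electronic barrier is better taken from ωB97M-V/def2-TZVP, which on the same geometries gives 27.8 kcal/mol.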